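`CCC(=O)[N-:1][N+:4](C)=[CH2:5].COC(=O)[CH:6]=[CH2:7]`

Two bonds have to be made, C5-C7 and N1-C6, in `CCC(=O)[N-:1][N+:4](C)=[CH2:5].COC(=O)[CH:6]=[CH2:7]>>CCC(=O)[N:1]1[N:4](C)[CH2:5][CH2:7][C@@H:6]1C(=O)OC`. Drawn double on the left, C5-N4 drops to a single bond, and C7-C6 drops to a single bond.

The step drawn here, read from left to right, is a 1,3-dipolar cycloaddition of an azomethine imine to an alkene.

Trust nothing unread, so go through the partners atom by atom. In `CCC(=O)[N-:1][N+:4](C)=[CH2:5]`, N1 carries the formal negative charge and the propanoyl group, N4 carries the formal positive charge and a methyl group, and C5 is the methylene end double-bonded to N4. In `COC(=O)[CH:6]=[CH2:7]`, C6 carries the ester group and C7 is the methylene end. The drawn product `CCC(=O)[N:1]1[C@@H:6](C(=O)OC)[CH2:7][CH2:5][N:4]1C` holds a five-membered ring. Read around it, N1 is joined to N4, N4 to C5, C5 to C7, C7 to C6, and C6 to N1. The formal charges on N1 and N4 are gone there; the propanoyl group stays on N1, the methyl group on N4, the ester group on C6. The drawing says what is joined to what, and nothing on how high the climb is or where its top lies. Those things have to be asked of the calculation, one at a time.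

The transition state in the calculation is exo, and s-cis at the carbonyl group on C6. Heights along the path need a stated reference. Unless something else is named, barriers are counted from the complex of the two partners and given in electronic energy, in the gas phase, at B3LYP-D3(BJ)/def2-SVP. The bond orders are of Wiberg's kind, in the IAO basis.

Where does that transition state lie? The transition state lies at 36% of the stretch of the path in which the bonds change. What do C5-C7 and N1-C6 look like at that spot? 36% into the stretch of the path in which the bonds change, the electronic energy at B3LYP-D3(BJ)/def2-SVP in the gas phase stands at 6.5 kcal/mol above the complex of the two partners; C5-C7 is 2.11 Å long (bond order 0.41), N1-C6 is 2.41 Å long (0.22). How high is the climb? The calculation finds a barrier that comes to 6.5 kcal/mol above the complex of the two partners, in electronic energy at B3LYP-D3(BJ)/def2-SVP in the gas phase. Beside it stands a barrier that comes to 10.9 kcal/mol above the complex of the two partners, in electronic energy at ωB97M-V/def2-TZVP//B3LYP-D3(BJ)/def2-SVP in the gas phase.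

Which of the two new bonds has come further at the top? C5-C7 is further along than N1-C6 at the transition state. And how far have the two come on average? At the transition state the two forming bonds stand, on average, at 30% of their change in bond order; under 40% counts as early and over 60% as late, so it is early; the per cent of the stretch measures something else, the place on the way.

Do C5-C7 and N1-C6 change together or one after the other? Along the path N1-C6 lags behind C5-C7. Where does each reach the middle of its change? C5-C7 reaches half of its change at 41% of the stretch of the path in which the bonds change, and N1-C6 reaches half of its change at 66% of that stretch. Along the path the bonds change in one stage.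

What do C5-C7 and N1-C6 look like beyond the transition state? 76% into the stretch of the path in which the bonds change, the electronic energy at B3LYP-D3(BJ)/def2-SVP in the gas phase stands at 9.6 kcal/mol below the complex of the two partners; C5-C7 is 1.58 Å long (bond order 0.92), N1-C6 is 1.98 Å long (0.62). At 76% of that stretch the path is not yet at its end: the energy there lies 25.2 kcal/mol above the minimum at the product end of the path. The computed step has a reaction energy that comes to -34.8 kcal/mol between the minima at the two ends of the path, in electronic energy at B3LYP-D3(BJ)/def2-SVP in the gas phase.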